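The structure `c1cn[cH:3][c:9](-[c:2]2[c:5]([Cl:12])n[cH:10][n:8]2-[c:1]2ccc(S(=O)(C)=O)c[cH:4]2)[c:6]1[Cl:11]` begins at a methylsulfonyl group, whose sulfur sits on a benzene ring. Behind the energies and coordinates stands OrbMol v2, which is a neural network potential. Across that six-membered ring, opposite the sulfur, stands C1, with C4 as one of its ring neighbours. C1 is bonded to N8, the entry into an imidazole ring, a five-membered ring holding N8 and a second nitrogen, which is bonded to C5 and to C10. From N8 the path runs to C2, and C2 is bonded to C9 of a pyridine ring, a six-membered ring whose single nitrogen is bonded to C3. The bond C2-C9 is the moving part, and it links the imidazole ring to the pyridine ring; start and end share one drawing, with every bond intact. The step is a biaryl-type turn through the plane. Of the four atoms beside the axis, C6 bears a chlorine, C3 bears a hydrogen, N8 bears an aryl ring and C5 bears a chlorine.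

The drawing leaves several matters open. Which atoms face each other as the pyridine ring goes through the plane of the imidazole ring? How far does the twist between the rings travel? Which contacts tighten on the way, and does the bond C2-C9 stretch under them? Does the benzene ring stay at rest during the motion? How much energy does the passage take, and does either end lie lower than the other?

The shape comes first. The twist of one ring against the other moves from about 70° through 4° at the top to about 65°. At the top N8 faces C3 and C5 faces C6, and the torsion angle N8-C2-C9-C6 measures 173° at the top. Where N8 passes C3, the nearest approach is C1···H3 at 2.12 Å. At the top, where C5 meets C6, Cl12···Cl11 is down to 3.04 Å. At the top C2-C9 comes to 1.49 Å; it is 1.47 Å at the outset and 1.47 Å at the finish. A turn about C1-N8 comes with the motion. The potential aims to copy ωB97M-V with def2-TZVPD. The energies come from the same path. Gas-phase electronic energy is meant, counted from the starting form. The passage takes a climb of 20.7 kcal/mol to the saddle point. The path began from a single initial conformer. End minus start is 0.0 kcal/mol, too little to call one the lower. The passage with N8 facing C6 was not computed.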